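`C[C@H:1]([CH2:8]C#N)[O:7][CH:5]=[O:2]`

The first thought on seeing these structures goes to the ester group and to the hydrogen on C8: `C[C@H:1]([CH2:8]C#N)[O:7][CH:5]=[O:2]>>C/[CH:1]=[CH:8]/C#N.[O:7]=[CH:5][OH:2]`. As drawn, from left to right, this step is an ester pyrolysis (syn elimination of an acid from a carboxylic or carbonic ester). C1 carries a methyl group and O7, and O7 is joined to C5, which bears the doubly bonded O2. C8 stands next to C1 and carries the cyano group and H8. As drawn, H8-O2 forms, H8-C8 and C1-O7 break, C8-C1 and O7-C5 rise to double bonds, and C5-O2 drops to a single bond. H8, O2, C5, O7, C1 and C8 make up the ring of six atoms at the transition state.

The forecaster pictured O2 taking H8 from C8 as C1-O7 stretched and broke, all in one motion around that ring. The forecaster reasoned that the cyano group would make H8 noticeably acidic and would stabilize negative character on C8. The forecaster thought that the methyl group should give C1 a little stabilization of incipient positive charge. The new double bond should also gain conjugation with the cyano group. The forecaster concluded that these effects should place the barrier somewhat below that of a plain unsubstituted ester. For the geometry, the forecaster pictured H8 as already on its way to O2 and C1-O7 as stretched but still partly bound. The forecaster guessed a length for each of these two bonds from that picture. The forecaster judged that neither reactant-like nor product-like extremes would appear, and that the transition state would be central.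

The energies need a frame: the level is ωB97M-V/def2-TZVP//B3LYP-D3(BJ)/def2-SVP in the gas phase and the energies are given in electronic energy, unless something else is named; a barrier is counted from the minimum at the reactant end of the path. On the geometries optimised at B3LYP-D3(BJ)/def2-SVP, the saddle point's and those of the minima on both sides, the barrier in electronic energy above the minimum at the reactant end of the path in the gas phase comes to 39.9 kcal/mol at B3LYP-D3(BJ)/def2-SVP, 46.1 kcal/mol at M06-2X/def2-TZVP, 44.2 kcal/mol at ωB97X-D/def2-SVP, 44.0 kcal/mol at ωB97X-D/def2-TZVP and 44.2 kcal/mol at ωB97M-V/def2-TZVP. The blind forecast of 43.0 kcal/mol for the barrier in electronic energy above the minimum at the reactant end of the path at ωB97M-V/def2-TZVP//B3LYP-D3(BJ)/def2-SVP in the gas phase came out 1.2 kcal/mol too low, which counts as a hit. The balance of the whole step is a reaction energy of 10.7 kcal/mol in electronic energy between the minima at the two ends of the path at ωB97M-V/def2-TZVP//B3LYP-D3(BJ)/def2-SVP in the gas phase. The path runs in one stage, through a saddle point with a single imaginary frequency of 1544i cm-1. Three shares describe that mode: of the stretching of the three forming and breaking bonds in the imaginary mode, H8-O2 makes up 48%; of the stretching of the three forming and breaking bonds in the imaginary mode, H8-C8 makes up 51%; of the stretching of the three forming and breaking bonds in the imaginary mode, C1-O7 makes up 1%.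

The geometry of the saddle point comes next. The path ends with H8-O2 measuring 0.98 Å at the product end of the path, and the saddle point has H8-O2 measuring 1.22 Å at the transition state. The forecast of 1.28 Å for H8-O2 came out 0.06 Å too long, which counts as a hit. The bond to the alkoxy oxygen begins with C1-O7 measuring 1.45 Å at the reactant end of the path, and the saddle point has C1-O7 measuring 1.89 Å at the transition state. The forecast of 2.00 Å for C1-O7 came out 0.11 Å too long, which counts as a hit. The carbon-hydrogen bond shows H8-C8 measuring 1.10 Å at the reactant end of the path and H8-C8 measuring 1.41 Å at the transition state.

How far has each bond come? Bond orders are Wiberg bond orders in the IAO basis and charges are IAO charges, at B3LYP-D3(BJ)/def2-SVP. The saddle point carries an H8-O2 bond order of 0.44 at the transition state, an H8-C8 bond order of 0.39 and a C1-O7 bond order of 0.45. Around the ring stand a C8-C1 bond order of 1.23, an O7-C5 bond order of 1.48 and a C5-O2 bond order of 1.45. For the migrating hydrogen the calculation has H8 with a charge of 0.19 e at the reactant end of the path and H8 with a charge of 0.30 e at the transition state. The carbon it departs from has C8 with a charge of -0.29 e at the reactant end of the path and C8 with a charge of -0.39 e at the transition state. In terms of progress, H8-O2 stands at 54% of its change in bond order, H8-C8 stands at 59% of its change in bond order and C1-O7 stands at 51% of its change in bond order. Across the three, on average the three forming and breaking bonds stand at 54% of their change in bond order. The two bonds to the migrating hydrogen compare directly: H8-C8 and H8-O2 are about equally far along at the transition state. The saddle point also has a synchronicity of 0.96 at the transition state. The blind forecast that the transition state would be central holds: the transition state is central.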